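What happens to the bonds, and how high does the barrier lie, in the step `C1(F)(F)Cc2c(CC1)n(-c1[c:3]c(c(C)cc1)OC[CH:1]=[CH2:2])c(C)c2C>>c1(C)c(C)c2c(n1-c1[c:3]3[CH2:2][CH:1]COc3c(cc1)C)CCC(F)(F)C2`? C3 is the radical carbon of the benzene ring. Next to it stand the ring carbon bearing the allyloxy oxygen and the ring carbon bearing the nitrogen of the fused bicyclic group. A methyl group sits on the ring carbon beyond the oxygen-bearing one. C1 carries the methylene attached to oxygen, and C2 is the terminal methylene of the allyl group. One bond forms, C2-C3, and C2-C1 drops to a single bond, which leaves the radical centre on C1 in the product.

As drawn, the step is a six-membered ring closure by an aryl radical on an allyl group.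

The forecaster reasoned that the aryl radical would be very reactive and that the strongly exothermic exchange of a pi bond for a carbon-carbon sigma bond should give a small intrinsic barrier. It reasoned that the tether should add some cost, because the allyl chain would have to rotate and the oxygen lone pair would lose some conjugation with the ring. The forecaster expected an early transition state and a long forming bond.

Now the bond lengths. The reactant has C2-C1 at 1.32 Å at the path's reactant end. The computed saddle point shows C2-C3 at 2.33 Å in the transition structure and C2-C1 at 1.34 Å in the transition structure. The product has C2-C3 at 1.51 Å at the path's end and C2-C1 at 1.48 Å at the path's end. For the forming bond, the blind forecast of 2.30 Å for C2-C3 in the transition state is 0.03 Å shorter than the calculated value.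

The energies come next. Energies are gas-phase electronic energy, measured from the path's first minimum. OrbMol v2 (a neural network potential) provided both energies and geometries. The calculation yields a 5.9 kcal/mol barrier for this closure. The blind forecast of 8.0 kcal/mol for the barrier lies 2.1 kcal/mol over the calculated value. On the product side stands a reaction energy of -42.1 kcal/mol between the two end minima. One starting conformer underlies the barrier. The potential aims to copy ωB97M-V/def2-TZVPD.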